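Notes to self on what the barrier of this cycloaddition means. Start from the drawings. The azide `C[Si](C)(C)[N:6]=[N+:9]=[N-:2]` carries a trimethylsilyl group on N6; N9 is the central nitrogen with the formal positive charge, and N2 is the free terminal nitrogen with the formal negative charge. The partner `[CH:8]1=[CH:4]C1` is a ring of three carbons, with C4 and C8 joined by the double bond and one methylene carbon bridging them. Each of C4 and C8 bears one hydrogen and nothing else. In the product `C[Si](C)(C)[N:6]1[N:9]=[N:2][C@@H:8]2C[C@@H:4]21` the bond N6-C4 forms and the bond N2-C8 forms, and C4-C8 and N6-N9 each drop to a single bond. The product is bicyclic, and the carbon ring survives as a saturated one. At the transition state the reacting atoms form a ring of five atoms.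

Before any number, the blind view. The forecaster reasoned that turning C4 and C8 from trigonal to tetrahedral should relieve the angle distortion of the small unsaturated ring. It expected this relief to bring the barrier below that of an ordinary alkene. It also expected the same relief to make the reaction more exothermic, since the saturated ring of the product was thought to be the easier one to carry. The forecaster judged that the small alkene would be open to approach and that the silyl group on N6 would cost little.

Convention for what comes next: the level is ωB97M-V/def2-TZVP//B3LYP-D3(BJ)/def2-SVP in the gas phase and the energies are given in electronic energy, unless something else is named; a barrier is counted from the separated molecules. The saddle point comes out with a barrier of 15.9 kcal/mol in electronic energy above the separated molecules at ωB97M-V/def2-TZVP//B3LYP-D3(BJ)/def2-SVP in the gas phase. Against that value, the blind forecast of 8.0 kcal/mol for the barrier in electronic energy above the separated molecules at ωB97M-V/def2-TZVP//B3LYP-D3(BJ)/def2-SVP in the gas phase was 7.9 kcal/mol too low. The whole step has a -50.6 kcal/mol reaction energy in electronic energy between the separate, relaxed molecules of the two sides at ωB97M-V/def2-TZVP//B3LYP-D3(BJ)/def2-SVP in the gas phase. The blind forecast of -55.0 kcal/mol for the reaction energy in electronic energy between the separate, relaxed molecules of the two sides at ωB97M-V/def2-TZVP//B3LYP-D3(BJ)/def2-SVP in the gas phase was 4.4 kcal/mol too low.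

Now the same saddle point in the other kinds of energy. Zero-point energy is the vibrational energy that a molecule keeps even in its lowest vibrational state. Including it, I get a barrier of 16.9 kcal/mol in electronic energy with zero-point energy above the separated molecules at ωB97M-V/def2-TZVP//B3LYP-D3(BJ)/def2-SVP in the gas phase. The thermal step comes next: going from electronic energy to enthalpy at B3LYP-D3(BJ)/def2-SVP in the gas phase moves the barrier, counted from the separated molecules, by 0.3 kcal/mol, which counts as about the same. The step to free energy is a different matter: going from electronic energy to free energy (harmonic, 1 atm) at B3LYP-D3(BJ)/def2-SVP in the gas phase raises the barrier, counted from the separated molecules, by 13.0 kcal/mol. That corresponds to a barrier of 28.9 kcal/mol in free energy (harmonic, 1 atm) above the separated molecules at ωB97M-V/def2-TZVP//B3LYP-D3(BJ)/def2-SVP in the gas phase. Treating the low modes after Grimme, the calculation has a barrier of 29.2 kcal/mol in free energy (low modes after Grimme, 1 atm) above the separated molecules at ωB97M-V/def2-TZVP//B3LYP-D3(BJ)/def2-SVP in the gas phase. Last variable is the standard state, and with the same treatment of the low modes the number to quote is a barrier of 27.3 kcal/mol in free energy (low modes after Grimme, 1 M) above the separated molecules at ωB97M-V/def2-TZVP//B3LYP-D3(BJ)/def2-SVP in the gas phase.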